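`O=[C:9]=[C:1](F)F.CCC[C:4]#[C:6]C(F)(F)F`

What happens to the reaction and its transition state when the propyl group on the alkyne is replaced by an acetoxy group?

Let us begin with what stays the same. Both reactions use the same partner, `O=[C:9]=[C:1](F)F`, in which C9 is the carbon that carries the oxygen and C1 is the carbon that carries two fluorines. Both use an alkyne with a trifluoromethyl group on C6. The propyl reaction, as drawn, is `O=[C:9]=[C:1](F)F.CCC[C:4]#[C:6]C(F)(F)F>>CCC[C:4]1=[C:6](C(F)(F)F)[C:1](F)(F)[C:9]1=O`. Read the labels with care, and you see that C1-C6 forms and C9-C4 forms, while C1-C9 drops to a single bond and C4-C6 drops to a double bond. The product holds a four-membered ring, and the acetoxy reaction builds the same ring.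

The one change sits on C4, an atom of the new bond C9-C4. The propyl alkyne is `CCC[C:4]#[C:6]C(F)(F)F`. The acetoxy alkyne is `CC(=O)O[C:4]#[C:6]C(F)(F)F`, with the group joined to C4 through its oxygen. That leaves several open questions. What does the swap do to the barrier? Does its effect stay at C9-C4, or does it also show at C1-C6? What becomes of the charges on the two alkyne carbons?

Start with the energy. The level is ωB97M-V/def2-TZVP//B3LYP-D3(BJ)/def2-SVP in the gas phase, the energies are given in electronic energy and a barrier is counted from the complex of the two partners, unless something else is named. In the calculation, from the propyl member to the acetoxy member the barrier in electronic energy above the complex of the two partners at ωB97M-V/def2-TZVP//B3LYP-D3(BJ)/def2-SVP in the gas phase goes up by 2.5 kcal/mol, from 14.0 kcal/mol to 16.5 kcal/mol.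

Now we look at the two transition states, one bond at a time. Charges are IAO charges and bond orders are Wiberg bond orders in the IAO basis, at B3LYP-D3(BJ)/def2-SVP. The group stands on C4. The bond to ask about next is C9-C4. How long is it in each member? C9-C4 at the transition state of the propyl member, 1.95 Å, is shorter than that bond at the transition state of the acetoxy member, 2.00 Å. Then comes the other new bond, C1-C6, which joins the partner to the neighbour of C4. C1-C6 at the transition state of the acetoxy member, 2.85 Å, is longer than that bond at the transition state of the propyl member, 2.70 Å.

Within each member, which of the two new bonds has come further? C9-C4 is further along than C1-C6 at the transition state of the propyl member, and C9-C4 is further along than C1-C6 at the transition state of the acetoxy member. And where on the path does each saddle point lie? The transition state is early in both members.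

Next, the charges. On the carbon that bears the group, the charge on C4 at the transition state of the acetoxy member, 0.21 e, is more positive than that at the transition state of the propyl member, 0.06 e. On its neighbour, the charge on C6 at the transition state of the acetoxy member, -0.09 e, is more negative than that at the transition state of the propyl member, -0.06 e. For the atoms of the partner, the two members are about the same in the charge on C1 and the charge on C9, all at the transition state.

Turning to the products, the reaction energy in electronic energy between the minima at the two ends of the path at ωB97M-V/def2-TZVP//B3LYP-D3(BJ)/def2-SVP in the gas phase for the acetoxy member, -78.0 kcal/mol, is lower than that for the propyl member, -70.1 kcal/mol.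

And the bond lengths at the transition state: do they go with the barrier in this pair?

In this pair the lower barrier in electronic energy above the complex of the two partners at ωB97M-V/def2-TZVP//B3LYP-D3(BJ)/def2-SVP in the gas phase goes with the shorter C1-C6 distance at the transition state.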